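I look at the drawing first: `CO/[CH:4]=[CH:6]\[CH:9]=[CH2:3].FC(F)[CH:1]=[O:5]>>CO[C@@H:4]1[CH:6]=[CH:9][CH2:3][C@H:1](C(F)F)[O:5]1`. A methoxy group sits on C4, at one end of the carbon chain C4, C6, C9, C3. C3 is a bare methylene end. A difluoromethyl group sits on C1, the carbon of the carbonyl C1-O5. As drawn, from left to right, this step is a hetero-Diels-Alder reaction of a diene with a heterodienophile. I commit to the bonds: C3-C1 forms and C4-O5 forms. C6-C4 drops to a single bond, C3-C9 drops to a single bond, and C1-O5 drops to a single bond. C9-C6 rises to a double bond. The new ring holds six atoms: C4, C6, C9, C3, C1 and O5.

The forecaster reasoned that the methoxy group would make the diene electron-rich. It thought the difluoromethyl group would lower the empty orbital of the carbonyl. The forecaster expected a good donor-acceptor match, and it judged that this match should keep the barrier somewhat down. The forecaster reasoned that two pi bonds would give way to two sigma bonds and a new ring. It argued that the strong carbon-oxygen pi bond would make the step release less energy than an all-carbon cycloaddition. The lost conjugation between diene and methoxy group should cost something too. The forecaster concluded that the step would still run downhill.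

This path is the exo one. I need an energy now, so I fix the terms: the level is ωB97M-V/def2-TZVP//B3LYP-D3(BJ)/def2-SVP in the gas phase, the energies are given in electronic energy and a barrier is counted from the separated molecules, unless something else is named. The climb comes out as a 15.2 kcal/mol barrier in electronic energy above the separated molecules at ωB97M-V/def2-TZVP//B3LYP-D3(BJ)/def2-SVP in the gas phase. The blind forecast of 18.0 kcal/mol for the barrier in electronic energy above the separated molecules at ωB97M-V/def2-TZVP//B3LYP-D3(BJ)/def2-SVP in the gas phase lies 2.8 kcal/mol over the calculated value.

I keep the saddle point and change the kind of energy. With zero-point energy included, the calculation arrives at a 17.7 kcal/mol barrier in electronic energy with zero-point energy above the separated molecules at ωB97M-V/def2-TZVP//B3LYP-D3(BJ)/def2-SVP in the gas phase. The enthalpy of activation is the heat content of the saddle point minus that of the separated molecules, with vibrations and thermal motion counted in. Here I have a 16.4 kcal/mol barrier in enthalpy above the separated molecules at ωB97M-V/def2-TZVP//B3LYP-D3(BJ)/def2-SVP in the gas phase. Free energy is the next kind, and it carries a 32.3 kcal/mol barrier in free energy (harmonic, 1 atm) above the separated molecules at ωB97M-V/def2-TZVP//B3LYP-D3(BJ)/def2-SVP in the gas phase. The low modes come next, with a 32.2 kcal/mol barrier in free energy (low modes after Grimme, 1 atm) above the separated molecules at ωB97M-V/def2-TZVP//B3LYP-D3(BJ)/def2-SVP in the gas phase. Then I turn to the standard state, which brings a 30.4 kcal/mol barrier in free energy (harmonic, 1 M) above the separated molecules at ωB97M-V/def2-TZVP//B3LYP-D3(BJ)/def2-SVP in the gas phase and a 30.3 kcal/mol barrier in free energy (low modes after Grimme, 1 M) above the separated molecules at ωB97M-V/def2-TZVP//B3LYP-D3(BJ)/def2-SVP in the gas phase.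

Now I change the method and keep the geometries. Level after level on the same structures (the saddle point and the minima on both sides, from B3LYP-D3(BJ)/def2-SVP), the barrier in electronic energy above the separated molecules in the gas phase reads 8.9 kcal/mol at B3LYP-D3(BJ)/def2-SVP, 8.1 kcal/mol at B3LYP-D3(BJ)/6-31G(d), 11.4 kcal/mol at PBE0-D3(BJ)/def2-TZVP and 15.2 kcal/mol at ωB97M-V/def2-TZVP. I check each one against the geometry's own level. Going from B3LYP-D3(BJ)/def2-SVP to B3LYP-D3(BJ)/6-31G(d)//B3LYP-D3(BJ)/def2-SVP, in electronic energy in the gas phase, moves the barrier, counted from the separated molecules, by 0.8 kcal/mol: the two values count as about the same. Going from B3LYP-D3(BJ)/def2-SVP to PBE0-D3(BJ)/def2-TZVP//B3LYP-D3(BJ)/def2-SVP, in electronic energy in the gas phase, raises the barrier, counted from the separated molecules, by 2.5 kcal/mol.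

Solvent comes last. Toluene first. At B3LYP-D3(BJ)/def2-SVP, in electronic energy, a conductor-like polarizable continuum model of toluene in place of the gas phase moves the barrier, counted from the separated molecules, by 0.1 kcal/mol: the two values count as about the same, and at B3LYP-D3(BJ)/def2-SVP, in electronic energy, the SMD (solvation model based on density) continuum model of toluene in place of the gas phase moves the barrier, counted from the separated molecules, by 0.0 kcal/mol: the two values count as about the same. Then acetonitrile. At B3LYP-D3(BJ)/def2-SVP, in electronic energy, a conductor-like polarizable continuum model of acetonitrile in place of the gas phase moves the barrier, counted from the separated molecules, by 0.2 kcal/mol: the two values count as about the same, and at B3LYP-D3(BJ)/def2-SVP, in electronic energy, the SMD (solvation model based on density) continuum model of acetonitrile in place of the gas phase moves the barrier, counted from the separated molecules, by 0.2 kcal/mol: the two values count as about the same.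

I finish at the product. The path ends with a reaction energy that comes to -35.6 kcal/mol in electronic energy between the minima at the two ends of the path at ωB97M-V/def2-TZVP//B3LYP-D3(BJ)/def2-SVP in the gas phase. The geometry's own level has a reaction energy that comes to -32.4 kcal/mol in electronic energy between the minima at the two ends of the path at B3LYP-D3(BJ)/def2-SVP in the gas phase. The two sides show a reaction energy that comes to -39.4 kcal/mol in electronic energy between the separate, relaxed molecules of the two sides at ωB97M-V/def2-TZVP//B3LYP-D3(BJ)/def2-SVP in the gas phase. The blind forecast of -30.0 kcal/mol for the reaction energy in electronic energy between the separate, relaxed molecules of the two sides at ωB97M-V/def2-TZVP//B3LYP-D3(BJ)/def2-SVP in the gas phase lies 9.4 kcal/mol over the calculated value.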